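The bonds to be made in `[N-:8]=[N+:6]=[O:5].CC(=O)C1=CC(=O)[CH:9]=[CH:2]C1=O>>CC(=O)C1=CC(=O)[C@H:9]2[O:5][N:6]=[N:8][C@H:2]2C1=O` are O5-C9 and N8-C2. As drawn, from left to right, this step is a 1,3-dipolar cycloaddition of nitrous oxide to an alkene. Nitrous oxide, `[N-:8]=[N+:6]=[O:5]`, is drawn as the chain N8, N6, O5, with the formal negative charge on N8, the formal positive charge on N6 and no formal charge on the terminal oxygen O5. The alkene partner, `CC(=O)C1=CC(=O)[CH:9]=[CH:2]C1=O`, is a six-membered ring holding two ring carbonyl groups para to one another, with an acetyl group on a ring carbon next to one of them. The reacting double bond is C9-C2: each of these two carbons bears one hydrogen and is bonded to a ring carbonyl carbon, and the carbonyl carbon on C2 is the one attached to the acetyl-bearing carbon. O5 goes to C9 and N8 goes to C2. O5-N6 drops to a single bond and C9-C2 drops to a single bond. In `CC(=O)C1=CC(=O)[C@H:9]2[O:5][N:6]=[N:8][C@H:2]2C1=O`, O5, N6, N8, C2 and C9 make up a new ring, fused to the carbocycle at C9-C2, with a double bond between N6 and N8; C9 now bears O5 and C2 bears N8, each with its hydrogen, and both are drawn as stereocentres. Counted from the separated molecules: electronic energies, gas phase, geometries from B3LYP-D3(BJ)/def2-SVP throughout. At B3LYP/def2-SVP this step's barrier is 31.5 kcal/mol, at B3LYP-D3(BJ)/def2-SVP 26.0 kcal/mol: a move by -5.5 kcal/mol. Over 79 steps of the class, computed alike, that change has a median of -5.7 kcal/mol; its middle eight tenths run from -6.5 kcal/mol to -4.7 kcal/mol: this step lies inside that span. What carries over to a next step computed alike is the barrier at B3LYP/def2-SVP plus the class's median, with an allowance of 1.0 kcal/mol, as an estimate of the barrier at B3LYP-D3(BJ)/def2-SVP: eight of ten or more of the counted steps lay inside. With nothing added this step's barriers at B3LYP/def2-SVP and at B3LYP-D3(BJ)/def2-SVP lie 5.5 kcal/mol apart; once the median is added the distance is 0.2 kcal/mol (the sum: 25.8 kcal/mol): within the allowance. This step belongs to the 79 steps counted.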